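What stays the same in both reactions? You can read it off this drawing: `FC(F)(F)c1cccc(/[CH:6]=[CH:5]/[CH2:7][Si:9](F)(F)F)c1>>FC(F)(F)c1cccc([C@@H:6]([CH:5]=[CH2:7])[Si:9](F)(F)F)c1`. A three-carbon chain runs from C6 through C5 to C7, and a silicon with three fluorines, Si9, sits on the methylene end, C7. That silicon moves to the other end of the chain. So Si9-C6 forms and Si9-C7 breaks, while C5-C6 drops to a single bond and C7-C5 rises to a double bond.

What differs? One group. In the drawing above, C6 carries the 3-(trifluoromethyl)phenyl group. Now look at the second reaction: `C[Si](C)(C)/[CH:6]=[CH:5]/[CH2:7][Si:9](F)(F)F>>C[Si](C)(C)[C@H:6]([CH:5]=[CH2:7])[Si:9](F)(F)F`. Here C6 carries the trimethylsilyl group. You see that the group stands directly on a reacting atom, the carbon where the new bond to Si9 forms.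

What does this swap do to the barrier? And what does it do at the transition state, bond by bond and atom by atom? You need one convention before any energy: barriers are counted from the reactant at its lowest located minimum; unless something else is named they are given in electronic energy, in the gas phase, at ωB97M-V/def2-TZVP//B3LYP-D3(BJ)/def2-SVP. In the calculation, going from the 3-(trifluoromethyl)phenyl member to the trimethylsilyl member lowers the barrier in electronic energy above the reactant at its lowest located minimum at ωB97M-V/def2-TZVP//B3LYP-D3(BJ)/def2-SVP in the gas phase by 4.2 kcal/mol, from 47.5 kcal/mol to 43.3 kcal/mol.

Now turn to the two transition states, with one definition in hand: by bond order is meant the Wiberg bond order in the IAO basis, by charge the IAO charge, at B3LYP-D3(BJ)/def2-SVP. Start at C6, the carbon with the group on it. How far has Si9-C6 come? The two members are about the same in the share of its change in bond order that Si9-C6 has made and the charge on Si9, all at the transition state.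

What about the bond that breaks, Si9-C7, at the other end of the chain? The calculation finds that the share of its change in bond order that Si9-C7 has made at the transition state of the 3-(trifluoromethyl)phenyl member, 66%, is larger than that at the transition state of the trimethylsilyl member, 57%. Which of the two bonds to Si9 is further along in each member? Si9-C7 is further along than Si9-C6 at the transition state of the 3-(trifluoromethyl)phenyl member, and at the transition state of the trimethylsilyl member, Si9-C7 is further along than Si9-C6. Where on the path do the two saddle points stand? The transition state is central in both members.

What do you see at the ends of the chain? Take the carbon with the group: the charge on C6 at the transition state of the trimethylsilyl member, -0.59 e, is more negative than that at the transition state of the 3-(trifluoromethyl)phenyl member, -0.30 e. At the methylene end, the charge on C7 at the transition state of the 3-(trifluoromethyl)phenyl member, -0.44 e, is more positive than that at the transition state of the trimethylsilyl member, -0.47 e.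

Where does each step end in the calculation? The reaction energy in electronic energy between the separate, relaxed molecules of the two sides at ωB97M-V/def2-TZVP//B3LYP-D3(BJ)/def2-SVP in the gas phase for the trimethylsilyl member, -2.3 kcal/mol, is lower than that for the 3-(trifluoromethyl)phenyl member, 5.7 kcal/mol.

And how do the two barriers look with the method that gave the geometries? Computed that way, the barrier in electronic energy above the reactant at its lowest located minimum at B3LYP-D3(BJ)/def2-SVP in the gas phase for the 3-(trifluoromethyl)phenyl member, 47.1 kcal/mol, is higher than that for the trimethylsilyl member, 42.2 kcal/mol.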